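Let us read the drawing before anything else. The reactant is `C[CH:4](O)[NH:1][NH:8]N`. C4 carries a methyl group, a hydroxyl group, the hydrogen H4 and the nitrogen N1. N1 is bonded on its other side to N8, and N8 holds the hydrogen H8 and a terminal amino group. The products are `C[C-:4](O)/[NH+:1]=[N:8]/N` and `[H][H]`. What has to happen? C4-H4 breaks, N8-H8 breaks, and H4-H8 forms. Count the atoms that take part and you find C4, N1, N8, H8 and H4, a ring of five atoms at the transition state. In the product as drawn, C4 bears a negative formal charge and N1 a positive one, with a double bond between N1 and N8.

What would you guess from the drawing alone? A forecaster who saw only the structures tried. The forecaster reasoned that building a charge-separated product in the gas phase while breaking two strong sigma bonds should be strongly uphill, so the transition state should be late. The forecaster pictured H8 as protic and H4 as hydridic. It reasoned that the proton on N8 should begin to leave first, so N8-H8 was expected to change before H4-H8. The forecaster thought that the charge-separated product would offer no resting point on the way, so the path should run in one stage. The forecaster held that eliminations of dihydrogen of this sort should be costly, and that the charge-separated product should add to the barrier.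

Now you walk along the path, and two conventions come before the numbers. On energies, what follows is electronic energy at B3LYP-D3(BJ)/def2-SVP in the gas phase wherever nothing else is named, with each barrier counted from the minimum at the reactant end of the path. On the electronic bookkeeping, the charges are IAO charges and the bond orders are of Wiberg's kind, in the IAO basis.

Where do the two hydrogens stand near the start of the stretch? Look at the distance between H4 and H8 and at the two old bonds: at 4% of the stretch of the path in which the bonds change the electronic energy at B3LYP-D3(BJ)/def2-SVP in the gas phase is 21.5 kcal/mol above the minimum at the reactant end of the path, with H4-H8 at 1.64 Å (bond order 0.04), C4-H4 at 1.27 Å (0.82), N8-H8 at 1.05 Å (0.86).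

How high is the top? The calculation gives a barrier of 59.9 kcal/mol in electronic energy above the minimum at the reactant end of the path at B3LYP-D3(BJ)/def2-SVP in the gas phase. On the same geometries the calculation gives a barrier of 69.1 kcal/mol in electronic energy above the minimum at the reactant end of the path at ωB97M-V/def2-TZVP//B3LYP-D3(BJ)/def2-SVP in the gas phase. On the height, the blind forecast of 72.0 kcal/mol for the barrier in electronic energy above the minimum at the reactant end of the path at B3LYP-D3(BJ)/def2-SVP in the gas phase came out 12.1 kcal/mol too high.

Where on the path does that top lie? By the calculation, the transition state comes at 46% of the stretch of the path in which the bonds change. On its position, the blind forecast that the transition state would be late holds: judged by how far the bond changes have come, the transition state is late.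

Which of the bonds goes when? Each bond has a mark you can look at. For the bond at carbon, C4-H4 reaches half of its change at 31% of the stretch of the path in which the bonds change. For the bond at nitrogen, N8-H8 reaches half of its change at 38% of that stretch, and for the new bond, H4-H8 reaches half of its change at 39% of that stretch. The guess that the proton on N8 would begin to leave first does not hold: C4-H4 runs ahead of N8-H8. At the top itself, N8-H8 and H4-H8 are about equally far along at the transition state. On the sequence, the blind forecast that N8-H8 would change before H4-H8 along the path stays open: the calculation does not settle it.

Now go to the product end and look again at the same three distances, this time asking how the pair H4 and H8 stands with respect to C4 and N8: at 98% of the stretch of the path in which the bonds change the electronic energy at B3LYP-D3(BJ)/def2-SVP in the gas phase is 52.5 kcal/mol above the minimum at the reactant end of the path, with H4-H8 at 0.82 Å (bond order 0.90), C4-H4 at 2.50 Å (0.03), N8-H8 at 1.96 Å (0.09).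

One question is left: does the path pause anywhere between its ends? On the shape of the path, the blind forecast that the path would run in one stage holds: the path has a single stage.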